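`CC(C)/[CH:3]=[S+:1]/[O-:2].c1ccc(C[C:9]#[CH:6])nc1`

Start with what is on the page. On the left stands a sulfur compound: C3 carries an isopropyl group and one hydrogen and is double-bonded to S1, which holds a positive formal charge, and S1 in turn carries O2, which holds a negative one. Its partner is a terminal alkyne: C6 is the end carbon with its one hydrogen, and C9 is the inner carbon, carrying a methylene group that leads to a pyridine ring, attached at the carbon next to the ring nitrogen. The pyridine ring and the isopropyl group stay untouched in the drawing. The reaction as drawn is `CC(C)/[CH:3]=[S+:1]/[O-:2].c1ccc(C[C:9]#[CH:6])nc1>>CC(C)[C@H:3]1[S:1][O:2][CH:6]=[C:9]1Cc1ccccn1`. The step drawn here, read from left to right, is a 1,3-dipolar cycloaddition of a sulfine (a thiocarbonyl oxide) to an alkyne.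

Now read the two sides against each other. Two bonds form: C3-C9 joins the carbon bearing the isopropyl group to the inner alkyne carbon, and O2-C6 joins the oxygen to the end alkyne carbon. C3-S1 drops to a single bond. C9-C6 is drawn triple on the left and double on the right. The product carries a five-membered ring of sulfur, oxygen and three carbons, so the isopropyl group and the methylene group end up on neighbouring ring carbons, C3 and C9. C3 now carries four different groups.

A word on the ground rules: energies are given in electronic energy at B3LYP-D3(BJ)/def2-SVP in the gas phase, unless something else is named, and a barrier is counted from the complex of the two partners. Also, the bond orders are of Wiberg's kind, in the IAO basis.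

The atoms to look at are the two pairs that must join, C3 with C9 and O2 with C6. At 25% of the stretch of the path in which the bonds change the electronic energy at B3LYP-D3(BJ)/def2-SVP in the gas phase is 16.9 kcal/mol above the complex of the two partners, with C3-C9 at 2.42 Å (bond order 0.18), O2-C6 at 2.21 Å (0.19).

Where does the transition state lie? The transition state lies at 39% of the stretch of the path in which the bonds change. How high is it? The calculation puts it at a barrier of 19.4 kcal/mol in electronic energy above the complex of the two partners at B3LYP-D3(BJ)/def2-SVP in the gas phase. Beside it stands a barrier of 27.6 kcal/mol in electronic energy above the complex of the two partners at ωB97M-V/def2-TZVP//B3LYP-D3(BJ)/def2-SVP in the gas phase.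

How far have the bonds come at that point? Judged by how far the bond changes have come at the transition state, 32% on average (under 40% early, over 60% late), the transition state is early; the per cent of the stretch says where it lies on the way, which is another measure. And how do C3-C9 and O2-C6 compare there? At the transition state, C3-C9 and O2-C6 are about equally far along.

Do these two bonds change together or one after the other? Along the path C3-C9 and O2-C6 change together. The path runs in one stage. C3-C9 is half changed at 50% of the stretch of the path in which the bonds change, and O2-C6 is half changed at 53% of that stretch.

Now look again at C3-C9 and O2-C6. At 51% of the stretch of the path in which the bonds change the electronic energy at B3LYP-D3(BJ)/def2-SVP in the gas phase is 16.6 kcal/mol above the complex of the two partners, with C3-C9 at 2.14 Å (bond order 0.51), O2-C6 at 1.94 Å (0.52). The point at 51% of that stretch is not the path's end: its energy stands 73.6 kcal/mol above the minimum at the product end of the path. The step as a whole comes out with a -57.0 kcal/mol reaction energy in electronic energy between the minima at the two ends of the path at B3LYP-D3(BJ)/def2-SVP in the gas phase. Oxidised sulfur needs a larger basis than def2-SVP. With the geometries unchanged, a better level, ωB97M-V/def2-TZVP, gives this step a reaction energy of -45.8 kcal/mol.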